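Two six-membered rings are drawn, `[CH:4]1=[CH:5][C@@H:7](c2ccoc2)[N:8]=[N:2][CH2:6]1` and `C[Si](C)(C)C[C@H:7]1[CH:5]=[CH:4][CH2:6][N:2]=[N:8]1`, and they differ in one group. That group stands on C7: a 3-furyl ring in one member, a (trimethylsilyl)methyl group in the other. C7 is itself a reacting atom, bonded to N8 in the ring. At the opposite end of the nitrogen pair, C6 is a methylene end that carries no group. C7-N8 breaks and C6-N2 breaks. The two nitrogens leave as dinitrogen, and N2-N8 rises to a triple bond. In the carbon chain left behind, C7-C5 rises to a double bond, C4-C6 rises to a double bond, and C5-C4 drops to a single bond.

What should the group on C7 do to the barrier? The forecaster reasoned that a 3-furyl ring on C7 would overlap with the p orbital developing there. It expected that overlap to spread whatever charge or unpaired character built up at C7. The forecaster argued that the carbon-silicon bond in the other member could donate into a positive centre, but that it would offer less than direct conjugation. The forecaster concluded that the 3-furyl member would reach the transition state more easily. It reasoned that both groups should help somewhat, which would keep the gap between them narrow.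

Energies are given in electronic energy at ωB97M-V/def2-TZVP//B3LYP-D3(BJ)/def2-SVP in the gas phase, unless something else is named, and a barrier is counted from the reactant at its lowest located minimum. The blind forecast that the 3-furyl member would have the lower barrier holds: the barrier in electronic energy above the reactant at its lowest located minimum at ωB97M-V/def2-TZVP//B3LYP-D3(BJ)/def2-SVP in the gas phase for the (trimethylsilyl)methyl member, 16.0 kcal/mol, is higher than that for the 3-furyl member, 12.9 kcal/mol. On the size of the gap, the blind forecast of 2.0 kcal/mol for the gap by which the 3-furyl member would lie below the other, both barriers taken in electronic energy above the reactant at its lowest located minimum at ωB97M-V/def2-TZVP//B3LYP-D3(BJ)/def2-SVP in the gas phase, came out 1.1 kcal/mol too small, which counts as a hit. The barrier in electronic energy above the reactant at its lowest located minimum at ωB97M-V/def2-TZVP//B3LYP-D3(BJ)/def2-SVP in the gas phase of the (trimethylsilyl)methyl member lies 3.1 kcal/mol above that of the 3-furyl member. Taken at the level of the geometries, the barrier in electronic energy above the reactant at its lowest located minimum at B3LYP-D3(BJ)/def2-SVP in the gas phase for the (trimethylsilyl)methyl member, 12.5 kcal/mol, is higher than that for the 3-furyl member, 8.5 kcal/mol.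

What do the two transition states look like? Bond orders are Wiberg bond orders in the IAO basis and charges are IAO charges, at B3LYP-D3(BJ)/def2-SVP. The group stands on C7. The next bond to ask about is C7-N8. C7-N8 at the transition state of the 3-furyl member, 1.94 Å, is longer than that bond at the transition state of the (trimethylsilyl)methyl member, 1.84 Å. At the methylene end, C6-N2 at the transition state of the 3-furyl member, 1.72 Å, is shorter than that bond at the transition state of the (trimethylsilyl)methyl member, 1.85 Å. Inside each member, the two breaking bonds stand side by side: C7-N8 at the transition state of the 3-furyl member, 1.94 Å, is longer than C6-N2, 1.72 Å, and C7-N8 at the transition state of the (trimethylsilyl)methyl member, 1.84 Å, and C6-N2, 1.85 Å, are about the same. C6-N2 and C7-N8 are about equally far along at the transition state of the (trimethylsilyl)methyl member, and the transition state is early in both members.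

Where does the charge sit on the reacting carbons? The charge on C7 at the transition state of the (trimethylsilyl)methyl member, -0.05 e, is more positive than that at the transition state of the 3-furyl member, -0.10 e. At C6, the calculation has -0.20 e on C6 at the transition state of the 3-furyl member and -0.22 e on C6 at the transition state of the (trimethylsilyl)methyl member. The two members are about the same in the charge on N2 and the charge on N8, all at the transition state.

Both steps end in dinitrogen and a diene, and the reaction energy in electronic energy between the separate, relaxed molecules of the two sides at ωB97M-V/def2-TZVP//B3LYP-D3(BJ)/def2-SVP in the gas phase for the (trimethylsilyl)methyl member, -37.7 kcal/mol, is higher than that for the 3-furyl member, -39.5 kcal/mol.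

How does the barrier go with the C6-N2 distance at the transition state?

In this pair the lower barrier in electronic energy above the reactant at its lowest located minimum at ωB97M-V/def2-TZVP//B3LYP-D3(BJ)/def2-SVP in the gas phase goes with the shorter C6-N2 distance at the transition state.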